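`C[N-:7][N+:4]#[C:2]c1ccc(F)cc1.c1coc([C:8]#[CH:6])n1`

Let us put one position on the board and stay with it: the group on C2, where we try four groups, 4-fluorophenyl, tert-butyl, 4-nitrophenyl and ethyl. Everything else in the drawing remains the same from member to member. We take the 4-fluorophenyl member as our working drawing: `C[N-:7][N+:4]#[C:2]c1ccc(F)cc1.c1coc([C:8]#[CH:6])n1>>C[n:7]1[n:4][c:2](-c2ccc(F)cc2)[c:8](-c2ncco2)[cH:6]1`.

Let us read the labels slowly. In `C[N-:7][N+:4]#[C:2]c1ccc(F)cc1`, C2 is triply bonded to N4, N4 is bonded to N7, and N7 carries a methyl group. N4 bears the formal positive charge and N7 the formal negative charge. In `[CH:6]#[C:8]c1ncco1`, C8 and C6 share a triple bond, C6 bears a hydrogen and C8 bears the oxazole ring. On the right of the arrow we find `C[n:7]1[cH:6][c:8](-c2ncco2)[c:2](-c2ccc(F)cc2)[n:4]1`, whose new ring is made of N7, N4, C2, C8 and C6.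

Two bonds form, C2-C8 and N7-C6, and they are the same two bonds in every member. The reacting atoms form a ring of five atoms at the transition state. The triple bonds C2-N4 and C8-C6 of the left side end up as bonds of the new ring.

Now for what differs. The partner that carries the oxazole ring is the same molecule throughout, and N7 always carries its methyl group. Here are the other three molecules that change: `C[N-:7][N+:4]#[C:2]C(C)(C)C` for tert-butyl, `C[N-:7][N+:4]#[C:2]c1ccc([N+](=O)[O-])cc1` for 4-nitrophenyl and `CC[C:2]#[N+:4][N-:7]C` for ethyl. The varied group is attached directly to C2, one of the reacting atoms, at the carbon end of the chain C2, N4, N7.

We can sort the four into two pairs by the atom bonded to C2. In 4-fluorophenyl and 4-nitrophenyl it is a carbon of a benzene ring, and the fluorine atom or the nitro group stands at the para position of that ring, several bonds away from the reacting atoms. In tert-butyl and ethyl it is a saturated carbon: in the tert-butyl member this carbon carries three methyl groups, and in the ethyl member it is a methylene carrying one methyl group.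

That leaves us with three questions for the board. How high is the barrier for each group? Do the two pairs separate? And which other quantity changes from member to member alongside the barrier?

We need one convention for all the energies that come next: unless something else is named, an energy here is an electronic energy at ωB97M-V/def2-TZVP on geometries from B3LYP-D3(BJ)/def2-SVP in the gas phase and a barrier is counted from the separated molecules. Let us set two members side by side, one from each pair: the barrier in electronic energy above the separated molecules at ωB97M-V/def2-TZVP//B3LYP-D3(BJ)/def2-SVP in the gas phase for the tert-butyl member, 2.2 kcal/mol, is lower than that for the 4-fluorophenyl member, 3.6 kcal/mol. Now we turn to the remaining two: the barrier in electronic energy above the separated molecules at ωB97M-V/def2-TZVP//B3LYP-D3(BJ)/def2-SVP in the gas phase for the 4-nitrophenyl member, 2.4 kcal/mol, and that for the ethyl member, 2.6 kcal/mol, are about the same. Across the four groups, the calculation finds a range of 1.4 kcal/mol between the lowest and the highest value of the barrier in electronic energy above the separated molecules at ωB97M-V/def2-TZVP//B3LYP-D3(BJ)/def2-SVP in the gas phase in the series. Beside it we write a range of 2.0 kcal/mol between the lowest and the highest value of the barrier in electronic energy above the separated molecules at B3LYP-D3(BJ)/def2-SVP in the gas phase in the series.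

Now we take the other quantities one at a time, and we begin with the whole reaction. How much energy lies between the two sides of the drawing? In rising order of the reaction energy in electronic energy between the separate, relaxed molecules of the two sides at ωB97M-V/def2-TZVP//B3LYP-D3(BJ)/def2-SVP in the gas phase: the 4-nitrophenyl member, -120.6 kcal/mol, and the ethyl member, -120.5 kcal/mol, about the same; the tert-butyl member, -118.6 kcal/mol; the 4-fluorophenyl member, -117.5 kcal/mol.

We leave that line standing and move to the transition state itself. How evenly do the two new bonds develop there? We need a word on terms for that: by bond order is meant the Wiberg bond order in the IAO basis, by charge the IAO charge, at B3LYP-D3(BJ)/def2-SVP. Where on the path are we? The transition state is early in all four members. How far have the forming bonds come in each member? In the computed structures, on average the two forming bonds stand at 15% of their change in bond order at the transition state of the 4-fluorophenyl member, and on average the two forming bonds stand at 15% of their change in bond order at the transition state of the tert-butyl member. Likewise, on average the two forming bonds stand at 16% of their change in bond order at the transition state of the 4-nitrophenyl member, and on average the two forming bonds stand at 14% of their change in bond order at the transition state of the ethyl member.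

Next we ask how evenly the change is shared between C2-C8 and N7-C6. In rising order of the synchronicity at the transition state: the 4-fluorophenyl member, 0.84, and the tert-butyl member, 0.84, and the 4-nitrophenyl member, 0.87, about the same; the ethyl member, 0.94. Two of the members earn a remark of their own: at the transition state of the ethyl member, N7-C6 and C2-C8 are about equally far along, and at the transition state of the 4-nitrophenyl member, N7-C6 and C2-C8 are about equally far along.

Then we come to the distances themselves, the two gaps that have to close. What do they measure in each member? The optimised structures have C2-C8 at 2.48 Å and N7-C6 at 2.25 Å at the transition state of the 4-fluorophenyl member, along with C2-C8 at 2.52 Å and N7-C6 at 2.22 Å at the transition state of the tert-butyl member. On the next line of the board go C2-C8 at 2.42 Å and N7-C6 at 2.26 Å at the transition state of the 4-nitrophenyl member and C2-C8 at 2.49 Å and N7-C6 at 2.32 Å at the transition state of the ethyl member.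

One quantity remains, the charge, and we look at the two ends of the chain. What does the carbon that carries the varied group hold in each member? We note C2 with a charge of 0.02 e at the transition state of the 4-fluorophenyl member and C2 with a charge of 0.03 e at the transition state of the tert-butyl member. Under these we add C2 with a charge of 0.06 e at the transition state of the 4-nitrophenyl member and C2 with a charge of 0.04 e at the transition state of the ethyl member. And what about the nitrogen with the methyl group, at the far end of the chain? Here we note N7 with a charge of -0.20 e at the transition state of the 4-fluorophenyl member and N7 with a charge of -0.21 e at the transition state of the tert-butyl member. The board then closes with N7 with a charge of -0.19 e at the transition state of the 4-nitrophenyl member and N7 with a charge of -0.23 e at the transition state of the ethyl member.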